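Start with the drawing and the groups around the reacting atoms: `O=C1C[C@@]2(C[C@H:5]3[CH:6]=[CH:7][C@@H:2]2[C:8](=O)[O:4]3)C(=O)O1>>O=[C:8]=[O:4].O=C1C[C@@]2(C[CH:5]=[CH:6][CH:7]=[CH:2]2)C(=O)O1`. As drawn, from left to right, this step is a retro-Diels-Alder loss of carbon dioxide from the bicyclic adduct of a 2-pyrone and an alkene.

C2 is a bridgehead carbon: it carries one hydrogen, the carbonyl carbon C8, the alkene carbon C7 and a quaternary spiro centre. That spiro centre belongs to a five-membered cyclic anhydride, and one anhydride carbonyl carbon and one methylene group of that ring are bonded directly to it. The other bridgehead, C5, carries one hydrogen, the lactone oxygen O4, the alkene carbon C6 and a second methylene group, which links C5 to the spiro centre. The six-membered carbocycle runs through C2, C7, C6, C5, this methylene and the spiro centre, with a double bond between C6 and C7. The lactone bridge of C8 and O4 spans C2 and C5 across that ring, and C8 also holds a carbonyl oxygen.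

Two bonds break: C2-C8 and C5-O4. The bridge leaves as carbon dioxide, and O4-C8 rises to a double bond. In the carbocycle, C2-C7 rises to a double bond, C6-C5 rises to a double bond, and C7-C6 drops to a single bond. The other product carries a diene running through C5, C6, C7 and C2. C2 now has a hydrogen and the spiro centre as its single-bonded neighbours, and C5 has a hydrogen and the methylene.

Both barriers are electronic energies in the gas phase, counted from the reactant at its lowest located minimum, on geometries from B3LYP-D3(BJ)/def2-SVP. The barrier of this step: 30.9 kcal/mol at B3LYP-D3(BJ)/def2-SVP; 37.7 kcal/mol at ωB97M-V/def2-TZVP; the move, +6.8 kcal/mol. In its class, 244 steps computed alike, the same change comes to +6.9 kcal/mol in the median and to between +6.3 kcal/mol and +7.3 kcal/mol in eight of ten: this step lies inside that span. Take the barrier at B3LYP-D3(BJ)/def2-SVP of a next step computed alike and add the median of its class; the barrier at ωB97M-V/def2-TZVP should lie within 0.6 kcal/mol of that: it held in eight of ten or more of these steps. This step's own barriers, 30.9 kcal/mol at B3LYP-D3(BJ)/def2-SVP and 37.7 kcal/mol at ωB97M-V/def2-TZVP, differ by 6.8 kcal/mol; adding the median gives 37.8 kcal/mol and leaves 0.1 kcal/mol: within the allowance. This step is itself among the 244 steps counted.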